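In `C[N:8](N[C:5](O)=[O:6])[CH:4]=O>>C[N:8]1N[C:5]1(O)[O:6][CH:4]=O` the bonds to be made are N8-C5 and C4-O6, and the bond to be broken is N8-C4. A class means here the same pattern of bonds that form, break or change their order, between the same elements; its members are steps of two public data sets, computed anew. The reactant is an open chain built on a nitrogen-nitrogen single bond; it holds no ring and no formal charge. N8 stands at one end of that bond and carries a methyl group and a formyl group. The carbon of the formyl group is C4, which bears one hydrogen and a doubly bonded oxygen. The other nitrogen carries one hydrogen and is joined to C5, the carbon of a carboxylic acid group. C5 bears a hydroxyl group and the doubly bonded oxygen O6. Each nitrogen of the chain thus carries a carbonyl-containing group. The reacting atoms are N8, C5, O6 and C4, and at the saddle point they form a ring of four atoms. The methyl group, the hydroxyl group and the second nitrogen stay bonded as drawn, and so do the hydrogen and the doubly bonded oxygen on C4. C5-O6 drops to a single bond in the same step. New in the product is a three-membered ring made of N8, C5 and the second nitrogen, which still carries its hydrogen. N8 bears the methyl group and its two ring neighbours. C5 bears the hydroxyl group and O6 beside its two ring nitrogens. O6 bridges C5 and C4, and a formate ester group stands on C5. Both barriers are electronic energies in the gas phase, counted from the minimum at the reactant end of the path, on geometries from B3LYP-D3(BJ)/def2-SVP. 82.9 kcal/mol at B3LYP/def2-SVP, 82.6 kcal/mol at B3LYP-D3(BJ)/def2-SVP: this step's barrier moves by -0.3 kcal/mol between the two. Eight of ten of the 96 steps of its class computed alike show a move between -1.0 kcal/mol and +0.2 kcal/mol, with a median of -0.3 kcal/mol: this step lies inside that span. Between B3LYP/def2-SVP and B3LYP-D3(BJ)/def2-SVP the class's median move is small, -0.3 kcal/mol: on a next step of this class computed alike it is the allowance that counts: 0.7 kcal/mol around the barrier at B3LYP/def2-SVP with the median added, as in eight of ten or more of these steps. For this step too the sum came within the allowance: 82.6 kcal/mol, 0.0 kcal/mol from its barrier at B3LYP-D3(BJ)/def2-SVP; with nothing added the two barriers lie 0.3 kcal/mol apart; this step is itself among the 96 steps counted.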